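`C=C[C:9]#[N+:7][O-:3].CO[C:2]#[CH:8]`

Question: what happens to the barrier of this ring closure when the group on the alkyne carbon C2 is changed from methoxy to methoxymethyl?

Answer: the methoxy member is drawn as `C=C[C:9]#[N+:7][O-:3].CO[C:2]#[CH:8]>>C=C[c:9]1[n:7][o:3][cH:8][c:2]1OC`. Both members use the same nitrile oxide, `C=C[C:9]#[N+:7][O-:3]`, with a vinyl group on C9, which is bonded to N7, and N7 carries O3. The alkyne has two carbons, the terminal C8, which bears hydrogen, and the substituted C2. C9-C2 forms and O3-C8 forms. The product `C=C[c:9]1[n:7][o:3][cH:8][c:2]1OC` has a five-membered ring of C9, N7, O3, C8 and C2, and the group on C2 stands next to the vinyl-bearing carbon. The one change sits on C2, an atom that gains a bond. In the methoxy partner, `[CH:8]#[C:2]OC`, oxygen is bonded directly to C2. In the methoxymethyl partner, `[CH:8]#[C:2]COC`, a saturated carbon stands between C2 and that oxygen.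

The forecaster reasoned that the methoxy group on C2 would be a strong donor into the triple bond. It expected that donation to raise the filled orbital of the alkyne and to concentrate it on C8, leaving C2 with less nucleophilic character. The forecaster judged C9 to be the electrophilic end of the dipole, and it thought C9 with C8 would be the natural pairing. Bonding C9 to C2 would then be a mismatch, and any positive character building on the alkyne would end up on C8, away from the oxygen. The richer alkyne should help the methoxy member somewhat, but that benefit would be small. The forecaster reasoned that the saturated carbon would insulate the oxygen of the methoxymethyl group from the triple bond, and it expected only a mild penalty for this path. The forecaster expected the methoxymethyl member to have the lower barrier, and it guessed a size for the gap.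

The setting, unless another is named: electronic energy, ωB97M-V/def2-TZVP//B3LYP-D3(BJ)/def2-SVP, the gas phase, with a barrier measured from the separated molecules. For the order of the two members, the blind forecast that the methoxymethyl member would have the lower barrier holds: the barrier in electronic energy above the separated molecules at ωB97M-V/def2-TZVP//B3LYP-D3(BJ)/def2-SVP in the gas phase for the methoxy member, 16.0 kcal/mol, is higher than that for the methoxymethyl member, 14.2 kcal/mol. The blind forecast of 2.5 kcal/mol for the gap by which the methoxymethyl member would lie below the other, both barriers taken in electronic energy above the separated molecules at ωB97M-V/def2-TZVP//B3LYP-D3(BJ)/def2-SVP in the gas phase, came out 0.7 kcal/mol too large, which counts as a hit. Taken from one member to the other, the barrier in electronic energy above the separated molecules at ωB97M-V/def2-TZVP//B3LYP-D3(BJ)/def2-SVP in the gas phase of the methoxy member lies 1.8 kcal/mol above that of the methoxymethyl member.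

Now the transition states, where the reacting atoms form a ring of five atoms in each member. Bond orders are Wiberg bond orders in the IAO basis, at B3LYP-D3(BJ)/def2-SVP. The change sits on C2. The bond to look at next is C9-C2, and beside it O3-C8. The two members are about the same in the mean share of their change in bond order that the two forming bonds have made, the share of its change in bond order that C9-C2 has made, the share of its change in bond order that O3-C8 has made and the synchronicity, all at the transition state. C9-C2 and O3-C8 are about equally far along at the transition state of the methoxymethyl member. As for the position on the path, the transition state is early in both members.

Where the step ends, with `C=Cc1nocc1COC` set against `C=Cc1nocc1OC`, the reaction energy in electronic energy between the separate, relaxed molecules of the two sides at ωB97M-V/def2-TZVP//B3LYP-D3(BJ)/def2-SVP in the gas phase for the methoxymethyl member, -84.9 kcal/mol, is higher than that for the methoxy member, -87.7 kcal/mol. Last comes the level used for the geometries, where the barrier in electronic energy above the separated molecules at B3LYP-D3(BJ)/def2-SVP in the gas phase for the methoxy member, 11.3 kcal/mol, is higher than that for the methoxymethyl member, 9.0 kcal/mol.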